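I start with this step as drawn, and with what sits on its labelled atoms: `C/[CH:9]=[C:8](\O)N[CH:7](C)[CH:6]=O>>C[CH:9]([CH:6]=O)[C:8]1(O)N[CH:7]1C`. What is called its class here: steps of two public data sets, computed anew, whose bonds form, break and change in order between the same elements and in the same pattern as this one's. In the reactant, C9 and C8 share a carbon-carbon double bond. C9 carries a methyl group and one hydrogen. C8 carries a hydroxyl group and a nitrogen. That nitrogen bears one hydrogen and links C8 to C7. C7 is a saturated carbon with a methyl group, one hydrogen and the aldehyde group attached. C6 is the carbon of that aldehyde group, with its doubly bonded oxygen and its own hydrogen. The reactant is an open chain as drawn, with no ring, and it runs in this order: C9, C8, the nitrogen, C7, C6. Two bonds form, C7-C8 and C6-C9. C7-C6 breaks, which takes the aldehyde carbon off C7, and C8-C9 drops to a single bond. The aldehyde group comes through intact on both sides of the arrow, as do the hydroxyl group on C8 and the hydrogen on the nitrogen. The product `C[CH:9]([CH:6]=O)[C:8]1(O)N[CH:7]1C` has a three-membered ring of C7, C8 and the nitrogen. In it, C8 now bears the hydroxyl group and C9 alongside its two ring bonds, and C7 keeps its methyl group and hydrogen. C9 now bears the aldehyde group beside its methyl group and hydrogen, outside the ring. At the saddle point, the reacting atoms C6, C7, C8 and C9 form a ring of four atoms. Barriers from the minimum at the reactant end of the path, in electronic energy, in the gas phase, on geometries optimised at B3LYP-D3(BJ)/def2-SVP. Between M06-2X/def2-TZVP and ωB97M-V/def2-TZVP this step's barrier moves by -0.7 kcal/mol: from 64.1 kcal/mol to 63.4 kcal/mol. The class's own record, 256 steps computed alike: a median move of +0.8 kcal/mol, eight of ten from -0.4 kcal/mol to +2.1 kcal/mol: this step lies under the lower end of that span. In eight of ten or more of these steps the class's median, added to the barrier at M06-2X/def2-TZVP, gave the barrier at ωB97M-V/def2-TZVP to within 1.3 kcal/mol: on a next step of the class computed alike allow for that much. This step's own sum, 64.9 kcal/mol, misses its barrier at ωB97M-V/def2-TZVP by 1.5 kcal/mol: more than the allowance; with nothing added the two barriers lie 0.7 kcal/mol apart; this step is itself among the 256 steps counted.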